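`C[N-:9][N+:4]#[C:5]C(F)(F)F.COC[C:7]#[CH:2]`

Reading this scheme, I start with what hangs on the reacting atoms: a methyl group on N9, a trifluoromethyl group on C5, a methoxymethyl group on C7 and a single hydrogen on C2, all in `C[N-:9][N+:4]#[C:5]C(F)(F)F.COC[C:7]#[CH:2]>>COC[c:7]1[c:5](C(F)(F)F)[n:4][n:9](C)[cH:2]1`. The step drawn here, read from left to right, is a 1,3-dipolar cycloaddition of a nitrile imine to an alkyne. The nitrile imine is an open chain of C5, N4 and N9, with a triple bond between C5 and N4, a formal plus charge on N4 and a formal minus charge on N9. The alkyne is a terminal one: C2 is the end carbon of the triple bond C7-C2, and the ether oxygen stands one carbon away from C7. Two bonds form. C5-C7 joins the carbon bearing the trifluoromethyl group to the inner alkyne carbon, and N9-C2 joins the methylated nitrogen to the end alkyne carbon. The product is a pyrazole, a five-membered ring of C5, C7, C2, N9 and N4, with no formal charges. C7-C2 and C5-N4, each drawn triple in its reactant, are ring bonds there. C5 and C7 are neighbours, C2 stands between C7 and N9, and N4 carries no group. A barrier is counted from the separated molecules; the barriers told here are electronic energies, all at B3LYP-D3(BJ)/def2-SVP; a solvent model enters by single points alone, on the geometries optimised in the gas phase. This step's barrier is 2.4 kcal/mol in the gas phase and 4.4 kcal/mol in a conductor-like polarizable continuum model of acetonitrile, a shift of +2.0 kcal/mol with the change of medium. Across the 341 steps counted in this class, this change of medium moves the barrier by +2.1 kcal/mol in the median; +1.3 kcal/mol to +3.1 kcal/mol covers eight of ten steps; this step, itself counted, lies within that span. For a further step that belongs to this class, the class's rule gives that step's barrier in the conductor-like model of acetonitrile as the one in the gas phase plus 2.1 kcal/mol; the margin on that is 1.0 kcal/mol, the span's greatest distance from the median; the margin takes up the spread of the shift: how near a continuum model comes to a real solvent is another matter. Carried out on this step, the rule gives 2.4 kcal/mol plus 2.1 kcal/mol, that is 4.5 kcal/mol, while the conductor-like model of acetonitrile gives 4.4 kcal/mol; the two lie 0.1 kcal/mol apart, inside the margin; had nothing been added, 2.0 kcal/mol would lie between the two.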